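A: `[Pd+:1]<-1<-2(<-[P:4](C(C)C)(CC[P:3]1(C(C)C)C(C)C)C(C)C)([c:6]1ccc(OC)c(/C=N/NC(c3ccc4c(c3)OCCO4)=O)c1)<-[CH2:5]=[CH:2]2C(OC)=O>>[Pd+:1]1<-2(<-[P:3](C(C)C)(CC[P:4]2(C(C)C)C(C)C)C(C)C)<-[c:6]2([CH2:5][C@H:2]1C(=O)OC)ccc(c(c2)/C=N/NC(=O)c1ccc2OCCOc2c1)OC`

A: Begin at the far end, where a benzene ring fused to a dioxane ring carries a carbonyl group. An amide nitrogen follows, then a nitrogen-nitrogen bond, then the imine carbon on the aryl ring. That ring bears a methoxy group para to C6, and C6 is bonded to Pd1.

B: What else sits on the metal?

A: At the start Pd1 holds bis(diisopropylphosphino)ethane. The C2-C5 alkene, with a methyl ester on C2, also sits side-on on Pd1. The whole carries a single positive charge, with no counterion.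

B: And the step?

A: The step is the shift of an aryl carbon from cationic palladium to a bound alkene.

B: In the drawing C6-C5 forms while Pd1-C5 breaks and Pd1-C6 loosens.

A: The source of both energies and geometries is the neural network potential OrbMol v2.

B: At the start C6 stands across Pd1 from P4, at the end C2 from P3; rearranged forms were left out. At the start the alkene already lies near the plane of the other ligands, and the cost of turning it from an upright form is not counted.

A: The forecaster saw the structures, the type of step, the method and a remark on the start, but no number. It judged that the chelate donated strongly and left the cation less electrophilic, while the crowding from the isopropyl groups favoured migration, which relieved strain. It took P4 to weaken the hold of Pd1 on the aryl carbon, and it counted the start well prepared, with little rotation needed. It read the ester on C2 as polarising the alkene, which made the unsubstituted C5 the electrophilic end, so the aryl went to C5 and the metal kept C2 beside the carbonyl. An aryl, it argued, migrated more easily than an alkyl, its pi system engaging C5 while still touching the metal, and that pointed to a moderate barrier. It gave the methoxy group a little help and the hydrazone arm almost no role. It placed the saddle point early to central, with the ipso carbon still held through its pi face. It saw an alkene bond and a metal-aryl bond traded for a carbon-carbon sigma bond and a metal-alkyl bond, with the side-on arene contact partly filling the vacant site, and it called the step clearly exothermic.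

B: What came out for the geometry?

A: C6-C5 reads 2.07 Å at the saddle, against 2.69 Å before the step and 1.52 Å after the step. For C6-C5 at the transition state the forecast came to 2.05 Å, 0.02 Å too short. Pd1-C6 moves from 2.06 Å before the step to 2.14 Å at the saddle. For Pd1-C6 in the transition structure the guess was 2.12 Å, 0.02 Å too short. Pd1-C5 moves from 2.37 Å before the step to 2.33 Å at the saddle and to 2.68 Å after the step. C6 stays on Pd1 at the end in a looser hold, drawn as an arrow.

B: Pd1-C2 is 2.17 Å at the saddle point and 2.08 Å after the step.

A: OrbMol v2 aims to copy ωB97M-V/def2-TZVPD, and a small network taught at that level on like steps corrected its electronic energies.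

B: Before the step C2-C5 is 1.35 Å, at the saddle point 1.42 Å, after the step 1.53 Å. And the energies?

A: Energies are gas-phase electronic energy, counted from the first minimum. This step has a 6.1 kcal/mol barrier. A single initial conformer stands behind the barrier. On the barrier the forecaster gave 14.0 kcal/mol, which is 7.9 kcal/mol too high.

B: And the end of the step?

A: Counted from the start, the final form is 20.7 kcal/mol lower. That leaves a barrier that comes to 26.8 kcal/mol for the way back. For the end minus the start the forecast stood at -16.0 kcal/mol, 4.7 kcal/mol too high. The other steps of the cycle were not computed.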